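The reactant `C=[CH:3]/[N:6]=[C:9](/N)[NH:4]N` is built around the carbon C9. As drawn, C9 is doubly bonded to N6, carries an amino group, and is singly bonded to N4. N6 bears the vinyl carbon C3, whose other neighbour is a terminal methylene carbon. N4 carries one hydrogen and a terminal amino group. The products are `N[C:9]#[N:6]` and `C=[CH:3][NH:4]N`. Reading one side against the other, N4-C3 forms, C3-N6 breaks and N4-C9 breaks, while C9-N6 is drawn double in the reactant and triple in the product. The vinyl carbon thus changes from one nitrogen on C9 to the other, and the molecule falls into two fragments. The reacting atoms C3, N6, C9 and N4 form a ring of four atoms at the transition state.

From the structures alone, a forecaster expected a costly step. The forecaster reasoned that a migration of carbon through four centres offers poor orbital overlap, so the barrier should be high. It thought that the amino group on C9 would support the developing cyanamide, and that the lone pair on N4 would help to receive the migrating carbon, so the cost should be eased somewhat. On the sequence, the forecaster argued that the transfer of C3 would come first because it is the geometrically demanding part of the motion. It reasoned that N4-C9 could break completely only once N6 was free to tighten toward C9, so C3-N6 should change before N4-C9. The forecaster pictured a saddle point roughly midway between the two geometries. It expected a migration phase and then a fragmentation phase over a single saddle, which it would count as two stages.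

Following the path needs two conventions. For the energies, unless something else is named, an energy here is an electronic energy at B3LYP-D3(BJ)/def2-SVP in the gas phase, and a barrier is counted from the minimum at the reactant end of the path. For the bonding, the bond orders are of Wiberg's kind, in the IAO basis and the charges are IAO charges.

The place to look near the reactant end is the gap between N4 and C3 across the ring, beside the two bonds that are to break: at 24% of the stretch of the path in which the bonds change the electronic energy at B3LYP-D3(BJ)/def2-SVP in the gas phase is 26.8 kcal/mol above the minimum at the reactant end of the path, with N4-C3 at 2.25 Å (bond order 0.07), C3-N6 at 1.45 Å (1.02), N4-C9 at 1.42 Å (0.99). What to ask next is where the top of the profile stands. In the calculation, the transition state lies at 62% of the stretch of the path in which the bonds change. The climb to it comes out as an 81.5 kcal/mol barrier in electronic energy above the minimum at the reactant end of the path at B3LYP-D3(BJ)/def2-SVP in the gas phase. A single-point energy on the same geometries yields a 78.1 kcal/mol barrier in electronic energy above the minimum at the reactant end of the path at ωB97M-V/def2-TZVP//B3LYP-D3(BJ)/def2-SVP in the gas phase. On the height, the blind forecast of 48.0 kcal/mol for the barrier in electronic energy above the minimum at the reactant end of the path at B3LYP-D3(BJ)/def2-SVP in the gas phase lies 33.5 kcal/mol under the calculated value. As to the position of the saddle point, the blind forecast that the transition state would be central holds: judged by how far the bond changes have come, the transition state is central.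

Beyond the top, the question is what remains between the two fragments. Near the product end the same three contacts are worth reading again: at 99% of the stretch of the path in which the bonds change the electronic energy at B3LYP-D3(BJ)/def2-SVP in the gas phase is 40.7 kcal/mol above the minimum at the reactant end of the path, with N4-C3 at 1.41 Å (bond order 1.07), C3-N6 at 2.51 Å (0.01), N4-C9 at 2.12 Å (0.12).

Do the bonds change as one or in turn? For the two bonds at N4, along the path N4-C9 lags behind N4-C3. The pair that the forecast ranked is another matter: the blind forecast that C3-N6 would change before N4-C9 along the path has the numbers leaning in its favour: near the product end they put C3-N6 ahead, though not by enough on every measure for a firm call. The forecast that the path would run in two stages does not hold: the path runs in one stage.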